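`N#Cc1cccc(-c2cn[c:9]([N:2]=[N+:4]=[N-:7])[n:8]c2)c1`

In the reactant, C9 of a pyrimidine ring carries an azide chain, with N2 bound to C9, N4 in the middle and N7 at the free end. The ring nitrogen N8 stands directly next to C9. A cyanophenyl group sits on the ring carbon opposite C9. The step as drawn is `N#Cc1cccc(-c2cn[c:9]([N:2]=[N+:4]=[N-:7])[n:8]c2)c1>>N#Cc1cccc(-c2cn[c:9]3[n:2][n:4][n:7][n:8]3c2)c1`. As drawn, from left to right, this step is an azide-tetrazole ring closure. The new bond N8-N7 joins the free end of the chain to the ring nitrogen. The product has a five-membered ring fused to the six-membered one.

From the structures, one would expect the lone pair of N8 to attack N7. Bending the chain should cost energy, but the framework should already hold N7 near N8. The forecaster reasoned that the cyanophenyl group would pull electron density from the ring. That pull should slightly weaken N8 as a donor and should raise the barrier a little. For the whole step, the forecaster reasoned that the closed form would gain a new sigma bond and ring stabilisation. The closed form should then lie below the open azide in energy.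

What follows is electronic energy at ωB97M-V/def2-TZVP on geometries from B3LYP-D3(BJ)/def2-SVP in the gas phase wherever nothing else is named, with each barrier counted from the reactant at its lowest located minimum. The closure needs a barrier in electronic energy above the reactant at its lowest located minimum at ωB97M-V/def2-TZVP//B3LYP-D3(BJ)/def2-SVP in the gas phase that comes to 24.4 kcal/mol. Regarding this climb, the blind forecast of 22.0 kcal/mol for the barrier in electronic energy above the reactant at its lowest located minimum at ωB97M-V/def2-TZVP//B3LYP-D3(BJ)/def2-SVP in the gas phase lies 2.4 kcal/mol under the calculated value. A second starting point gives a barrier in electronic energy above the minimum at the reactant end of the path at ωB97M-V/def2-TZVP//B3LYP-D3(BJ)/def2-SVP in the gas phase that comes to 24.4 kcal/mol.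

Next comes the level of theory. Keeping the structures of the saddle point and of the minima on both sides as B3LYP-D3(BJ)/def2-SVP gave them, the barrier in electronic energy above the reactant at its lowest located minimum in the gas phase is 25.2 kcal/mol at B3LYP-D3(BJ)/def2-SVP, 22.9 kcal/mol at B3LYP/6-31G(d), 22.3 kcal/mol at B3LYP-D3(BJ)/6-31G(d), 25.6 kcal/mol at M06-2X/6-31G(d) and 24.4 kcal/mol at ωB97M-V/def2-TZVP. With the first alternative, in electronic energy in the gas phase, the change from B3LYP-D3(BJ)/def2-SVP to B3LYP/6-31G(d)//B3LYP-D3(BJ)/def2-SVP lowers the barrier, counted from the reactant at its lowest located minimum, by 2.4 kcal/mol. With the second, in electronic energy in the gas phase, the change from B3LYP-D3(BJ)/def2-SVP to B3LYP-D3(BJ)/6-31G(d)//B3LYP-D3(BJ)/def2-SVP lowers the barrier, counted from the reactant at its lowest located minimum, by 2.9 kcal/mol. With the third, in electronic energy in the gas phase, the change from B3LYP-D3(BJ)/def2-SVP to M06-2X/6-31G(d)//B3LYP-D3(BJ)/def2-SVP moves the barrier, counted from the reactant at its lowest located minimum, by 0.4 kcal/mol, which counts as about the same.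

The step leads on to the product. The closure has a reaction energy in electronic energy between the minima at the two ends of the path at ωB97M-V/def2-TZVP//B3LYP-D3(BJ)/def2-SVP in the gas phase that comes to 1.8 kcal/mol. The calculation also shows a reaction energy in electronic energy between the minima at the two ends of the path at B3LYP-D3(BJ)/def2-SVP in the gas phase that comes to 7.1 kcal/mol. The two sides have a reaction energy in electronic energy between the separate, relaxed molecules of the two sides at ωB97M-V/def2-TZVP//B3LYP-D3(BJ)/def2-SVP in the gas phase that comes to 1.8 kcal/mol. The blind forecast of -5.0 kcal/mol for the reaction energy in electronic energy between the separate, relaxed molecules of the two sides at ωB97M-V/def2-TZVP//B3LYP-D3(BJ)/def2-SVP in the gas phase lies 6.8 kcal/mol under the calculated value.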